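`Fc1cccc([C:2]([C:8]2=[C:1]([CH3:9])CCC2)=[O:3])c1>>Fc1cccc(/[C:2](=[C:8]2\CCC[C:1]2=[CH2:9])[OH:3])c1`

`C1C[C:1]([CH3:9])=[C:8]([C:2](C2OCCO2)=[O:3])C1>>C1C[C:1](=[CH2:9])/[C:8](=[C:2](/C2OCCO2)[OH:3])C1`

Read from left to right, both reactions drawn here are of one class: each is a [1,5] sigmatropic shift of hydrogen from a methyl group, cis to the carbonyl group, to the oxygen of an enone or enal, giving a dienol.

The single change between the two structures is the group on the carbonyl carbon C2. The 3-fluorophenyl member carries a benzene ring there, with one fluorine meta to C2. The 1,3-dioxolan-2-yl member carries a saturated five-membered ring with two oxygens, joined to C2 through the carbon that stands between those oxygens. Apart from that group, the two starting ketones are drawn alike. Each has a cyclopentene ring whose double bond runs between C1 and C8. The methyl carbon C9 sits on C1, and C2, with its oxygen O3, sits on C8.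

In both members the hydrogen H9 moves from the methyl carbon to the carbonyl oxygen: H9-C9 breaks and H9-O3 forms. The double bonds shift in the same step: C9-C1 rises to a double bond, C1-C8 drops to a single bond, C8-C2 rises to a double bond, and C2-O3 drops to a single bond.

The changed group therefore sits directly on C2, an atom that changes two of its bonds, and it stands next to both O3 and C8. Each product is a dienol. Its five-membered ring has a methylene group on C1 and a double bond from C8 out to C2, and C2 holds the new hydroxyl group and the 3-fluorophenyl or 1,3-dioxolan-2-yl group.

The level and the medium stay the same throughout: B3LYP-D3(BJ)/def2-SVP, in the gas phase; both kinds of energy rest on the geometries computed at B3LYP-D3(BJ)/def2-SVP, and the harmonic frequencies are computed there too; both members' barriers are counted from the reactant at its lowest located minimum; two barriers that lie 1.0 kcal/mol or less apart count as too close to call; the zero-point-corrected energy is the electronic energy plus the zero-point energy of the harmonic vibrations.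

In electronic energy the calculation gives 28.1 kcal/mol for the 3-fluorophenyl member and 29.5 kcal/mol for the 1,3-dioxolan-2-yl member: the 3-fluorophenyl member has the lower barrier, by 1.4 kcal/mol.

In the zero-point-corrected energy, the 3-fluorophenyl member has a barrier of 25.3 kcal/mol and the 1,3-dioxolan-2-yl member one of 26.8 kcal/mol; the gap is 1.5 kcal/mol, and the lower barrier is the 3-fluorophenyl member's.

With the change of the kind of energy the 3-fluorophenyl member's barrier moves by -2.8 kcal/mol and the 1,3-dioxolan-2-yl member's by -2.7 kcal/mol; taken as the 1,3-dioxolan-2-yl member's barrier less the 3-fluorophenyl member's, the gap is +1.4 kcal/mol in electronic energy and +1.5 kcal/mol in the zero-point-corrected energy, a move of 0.1 kcal/mol.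

Among 148 counted pairs that 120 reactions of the class form, the same change of the kind of energy moves a barrier by 2.6 kcal/mol in the median and a pair's gap by 0.1 kcal/mol, sizes without sign; eight of ten gaps move by 0.1 kcal/mol or less; taken over the 54 pairs whose gap is called in electronic energy: the same order in the zero-point-corrected energy in 51, the other order in none, too close to call in 3; this pair is one of those counted.

Where a further pair of the class comes in, the gap in electronic energy stands for the gap in the zero-point-corrected energy, give or take 0.1 kcal/mol in eight cases of ten; against a gap's 0.1 kcal/mol, a barrier's own median move is 2.6 kcal/mol: twice as much or more; none of these numbers says how accurate the harmonic treatment is.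

This pair's own move of the gap, 0.1 kcal/mol, lies within the 0.1 kcal/mol that covers eight cases of ten; the order of the two holds, with the 3-fluorophenyl member the lower in electronic energy as in the zero-point-corrected energy.

How often such an estimate holds was counted on some computed cases of the class; for further cases it may hold less often.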